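An acyl group walking from one carbon to its neighbour: the forecaster thought of that on seeing the structures. I start where it started, with `C=C[C:3](=O)[CH:2](C)[C-:6]=[NH2+:8]` on one side and `C=C[C:3](=O)/[C:6]([NH2:8])=[CH:2]\C` on the other.

I read the drawing. C3 is the carbonyl carbon and carries the vinyl group. C2 bears a methyl group and a hydrogen. C6 has a formal negative charge, N8 a formal positive one. C3-C2 breaks. C3-C6 forms. C6-C2 rises to a double bond. C6-N8 drops to a single bond. C3, C2 and C6 make a ring of three atoms at the saddle point. That is all the drawing gives me.

Now the forecast. The forecaster reasoned that the carbonyl carbon could keep partial bonds to both termini in a bridged arrangement, which should make the migration feasible. It reasoned that the amino group would stabilize C6, so the barrier should stay clear of trivial. The forecaster mistakenly pictured the product as a conjugated push-pull system (with the amino and acyl groups both on C6, the product is cross-conjugated, or captodative), and it expected the step to release much energy. The forecaster inferred that the transition state should be early. It expected the breaking bond to be stretched only moderately, and it expected the forming bond to be still long.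

I move to the calculation. Geometry comes before energy. The calculation gives a saddle point with C3-C6 at 1.80 Å and C3-C2 at 1.78 Å at the transition state. For scale, the calculation gives C3-C2 at 1.54 Å at the reactant end of the path. It also gives C3-C6 at 1.50 Å at the product end of the path. The saddle point has a single imaginary frequency of 498i cm-1. As for the course of the path, the path runs in one stage.

Next I ask how much bonding sits in the bridge. A convention is needed here: charges are IAO charges and bond orders are Wiberg bond orders in the IAO basis, at B3LYP-D3(BJ)/def2-SVP. The calculation gives a C3-C6 bond order of 0.54 at the transition state and a C3-C2 bond order of 0.57. The two flanking bonds show a C6-C2 bond order of 1.25 and a C6-N8 bond order of 1.43. As a measure of position, on average the two forming and breaking bonds stand at 47% of their change in bond order.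

How high is the climb? I fix the convention for energies: what follows is electronic energy at ωB97M-V/def2-TZVP on geometries from B3LYP-D3(BJ)/def2-SVP in the gas phase wherever nothing else is named, with each barrier counted from the minimum at the reactant end of the path. The calculation gives a 24.6 kcal/mol barrier in electronic energy above the minimum at the reactant end of the path at ωB97M-V/def2-TZVP//B3LYP-D3(BJ)/def2-SVP in the gas phase. For the whole step it gives a reaction energy of -28.9 kcal/mol in electronic energy between the minima at the two ends of the path at ωB97M-V/def2-TZVP//B3LYP-D3(BJ)/def2-SVP in the gas phase.

Now the verdicts, item by item. On the barrier: the blind forecast of 24.0 kcal/mol for the barrier in electronic energy above the minimum at the reactant end of the path at ωB97M-V/def2-TZVP//B3LYP-D3(BJ)/def2-SVP in the gas phase came out 0.6 kcal/mol too low, which counts as a hit. On the forming bond: the blind forecast of 2.10 Å for C3-C6 at the transition state came out 0.30 Å too long. On the breaking bond: the forecast of 1.95 Å for C3-C2 came out 0.17 Å too long. On the position of the saddle point: the blind forecast that the transition state would be early does not hold: this is a central transition state.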